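Start at the reactant end of the path, where nothing has changed yet and the adduct still holds all its rings: `COB(OC)[C:2]1=[CH:5][C@@H:4]2[C:10](C)=[CH:3][C@H:11]1[C:8](=O)[O:6]2>>COB(OC)[c:2]1[cH:11][cH:3][c:10](C)[cH:4][cH:5]1.O=[C:8]=[O:6]`. The step drawn here, read from left to right, is a retro-Diels-Alder loss of carbon dioxide from the bicyclic adduct of a 2-pyrone and an alkyne.

Take the left side apart atom by atom, as you would when checking a drawing. Two bridgehead carbons, C4 and C11, each carry one hydrogen, and three bridges of two atoms each join them. One bridge is the double bond C2-C5. Another is the double bond C3-C10. The third is the lactone link: C8 is a carbonyl carbon with its own doubly bonded oxygen, tied directly to C11 and, through the ring oxygen O6, to C4. The carbons C2, C5, C4, C10, C3 and C11 make up a six-membered ring, and that ring is the part of the adduct to keep an eye on.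

Now the groups on and next to the reacting atoms. C2 carries the dimethoxyboryl group, a boron with two methoxy groups on it, and C2 is bonded directly to the bridgehead C11. C10 carries a methyl group and is bonded directly to the bridgehead C4. C5 and C3 each carry one hydrogen. So the boron group stands next to the bridgehead that holds the carbonyl carbon, and the methyl group stands next to the bridgehead that holds the ring oxygen.

Two bonds break in this step: C11-C8 and C4-O6. That frees the whole lactone bridge. O6-C8 rises to a double bond, so the piece that leaves has two carbon-oxygen double bonds and is carbon dioxide. In the six-membered ring, C11-C3, C11-C2, C10-C4 and C4-C5 gain double-bond character, while the double bonds C2-C5 and C3-C10 of the adduct become ring bonds of a benzene ring, with all six ring bonds drawn alike. The boron group stays on C2 and the methyl group stays on C10, and the two now stand para to each other. C4 and C11 keep their hydrogens.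

At B3LYP-D3(BJ)/def2-SVP in the gas phase: electronic energies, counted from the minimum at the reactant end of the path; a bond's progress is the share made of its change in Wiberg bond order between the path's two ends. The step has a barrier of 16.3 kcal/mol and a reaction energy of -49.1 kcal/mol. At the saddle point C11-C8 measures 1.73 Å (bond order 0.66) and C4-O6 measures 1.95 Å (bond order 0.44). There the two breaking bonds have come 39% of their way on the mean; in its class, 372 steps computed alike, the median is 39% and eight of ten lie between 36% and 41%: this step lies inside that span. Up to a reaction energy of -53.4 kcal/mol, their median, these steps make up the more downhill half, with saddle points at a median of 39%; the other half at 39%: within a point of each other: in this class the two halves do not part; this step is of the less downhill half. The 167 classes computed alike, cut in three by their median reaction energies: in the most downhill third (-107.9 kcal/mol to -35.0 kcal/mol) the classes' saddle points lie at a median of 26%, in the middle third at 39%, in the third at the uphill end (-7.8 kcal/mol to +38.4 kcal/mol) at 51%; this step's class, at -53.4 kcal/mol, is of the first third; for related steps textbooks know this direction, the more downhill the earlier the saddle point, as the Hammond postulate. In 0 of every 100 steps of this step's class the bond that stands in C11-C8's place is further along at the saddle point than the one in C4-O6's, in 83 the other way round; in 17 the two are level or no call can be made; in this step C4-O6 is the further along. On a next step of this step's class allow for 3 points to either side of the class's median: eight of ten or more of its steps lie within that.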